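`F[C:6]1=[CH:4][C@H:7]2O[C@@H:3]1[CH:2]=[CH:5]2>>F[C:6]#[CH:4].o1[cH:7][cH:5][cH:2][cH:3]1`

`CC(=O)N(C)[C:6]1=[CH:4][C@H:7]2O[C@@H:3]1[CH:2]=[CH:5]2>>CC(=O)N(C)[C:6]#[CH:4].o1[cH:7][cH:5][cH:2][cH:3]1`

The two reactions drawn here belong to one class: read from left to right, each is a retro-Diels-Alder loss of an alkyne from a 7-oxanorbornadiene to a furan.

The single change between the two structures is the group on C6: a fluorine atom in the fluoro member, and an acetyl(methyl)amino group, bound through its nitrogen, in the acetyl(methyl)amino member. Each reactant is a bicycle, a six-membered carbocycle spanned by a one-atom oxygen bridge. That oxygen links the bridgehead carbons C3 and C7. Two alkene bridges also run between these bridgeheads: C6 and C4, with C6 bonded to C3 and C4 bonded to C7; and C2 and C5, with C2 bonded to C3 and C5 bonded to C7. In both reactions, two bonds break, C7-C4 and C3-C6, and no new bond forms between atoms previously unbonded. C6-C4 rises to a triple bond, C7-C5 and C2-C3 rise to double bonds, and C5-C2 drops to a single bond. The changed group sits directly on a reacting atom: C6 is one end of the breaking bond C3-C6. The atoms C3, C2, C5 and C7 and the bridge oxygen make up furan, the product common to both members. The other product is the alkyne formed by C4 and C6, which keeps its group on C6.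

Which barrier is the lower is said only for gaps over 1.0 kcal/mol; no structure is optimised anew for either level: the geometries are those of B3LYP-D3(BJ)/def2-SVP; all barriers here are electronic energies in the gas phase; the two barriers have the same kind of zero: the reactant at its lowest located minimum.

For the fluoro member the barrier at B3LYP/def2-SVP is 43.6 kcal/mol, for the acetyl(methyl)amino member it is 37.5 kcal/mol, a gap of 6.1 kcal/mol with the acetyl(methyl)amino member as the lower.

At B3LYP-D3(BJ)/def2-SVP, the fluoro member has a barrier of 43.5 kcal/mol and the acetyl(methyl)amino member one of 37.6 kcal/mol; the gap is 5.9 kcal/mol, and the lower barrier is the acetyl(methyl)amino member's.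

Set against B3LYP/def2-SVP, B3LYP-D3(BJ)/def2-SVP moves the fluoro member's barrier by -0.1 kcal/mol and the acetyl(methyl)amino member's by +0.1 kcal/mol; taken as the acetyl(methyl)amino member's barrier less the fluoro member's, the gap is -6.1 kcal/mol at B3LYP/def2-SVP and -5.9 kcal/mol at B3LYP-D3(BJ)/def2-SVP, a move of 0.2 kcal/mol.

Taking the counted pairs of the class together, 202 pairs of 157 reactions, a single barrier moves by a median of 0.4 kcal/mol, the gap of a pair by a median of 0.2 kcal/mol, signs left aside; eight of ten gaps stay within 0.4 kcal/mol; where the gap is called at B3LYP/def2-SVP, in 92 pairs, the order holds at B3LYP-D3(BJ)/def2-SVP in 88, turns in none and is too close to call in 4; this pair is one of those counted.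

For a further pair of this class, the estimate of the gap at B3LYP-D3(BJ)/def2-SVP is the gap at B3LYP/def2-SVP, to within 0.4 kcal/mol in eight cases of ten; against a gap's 0.2 kcal/mol, a barrier's own median move is 0.4 kcal/mol: twice as much or more; none of these numbers says how accurate either level is.

Worked on this pair: a move of 0.2 kcal/mol, within the allowance of 0.4 kcal/mol; the order of the two holds, with the acetyl(methyl)amino member the lower at B3LYP/def2-SVP as at B3LYP-D3(BJ)/def2-SVP.

How often such an estimate holds was counted on some computed cases of the class; for further cases it may hold less often.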